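`C[C:7]1=[CH:8][C:1](=O)[C@@H:4]1C1OCCO1`

Let's start with the drawing. The ring has four atoms: C1 carries the carbonyl oxygen, C4 carries a hydrogen and the five-membered ring with its two oxygens, C7 carries the methyl group, and C8 carries a hydrogen. C7 and C8 share the ring's double bond. Here is the step on the board: `C[C:7]1=[CH:8][C:1](=O)[C@@H:4]1C1OCCO1>>C/[C:7]([CH:8]=[C:1]=O)=[CH:4]/C1OCCO1`.

The step drawn here, read from left to right, is an electrocyclic ring opening of a cyclobutenone to a vinylketene.

Now we read the changes off the two sides. C1-C4 breaks. C1-C8 rises to a double bond, and so does C7-C4. C8-C7 drops to a single bond.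

Two questions are open. How high is the saddle point between these two structures, and what number does each level of theory give for it? The saddle point and the minima on both sides are optimised at B3LYP-D3(BJ)/def2-SVP, and every other level is a single point on those structures.

What follows is electronic energy at B3LYP-D3(BJ)/def2-SVP in the gas phase wherever nothing else is named, with each barrier counted from the reactant at its lowest located minimum. On that footing, the step has a barrier in electronic energy above the reactant at its lowest located minimum at B3LYP-D3(BJ)/def2-SVP in the gas phase that comes to 29.6 kcal/mol.

Let's make that the head of a column and write each result beneath the last. The next line of our column holds a barrier in electronic energy above the reactant at its lowest located minimum at B3LYP-D3(BJ)/def2-TZVP//B3LYP-D3(BJ)/def2-SVP in the gas phase that comes to 27.7 kcal/mol. Beneath it we write a barrier in electronic energy above the reactant at its lowest located minimum at PBE0-D3(BJ)/def2-SVP//B3LYP-D3(BJ)/def2-SVP in the gas phase that comes to 32.7 kcal/mol. The line after that has a barrier in electronic energy above the reactant at its lowest located minimum at PBE0-D3(BJ)/def2-TZVP//B3LYP-D3(BJ)/def2-SVP in the gas phase that comes to 30.9 kcal/mol. Our last line holds a barrier in electronic energy above the reactant at its lowest located minimum at ωB97X-D/def2-SVP//B3LYP-D3(BJ)/def2-SVP in the gas phase that comes to 35.0 kcal/mol.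

What about the two ends of the step, the ring and the open chain? We start a second column, in the same order, with a reaction energy of 0.0 kcal/mol in electronic energy between the separate, relaxed molecules of the two sides at B3LYP-D3(BJ)/def2-SVP in the gas phase. Its next line has a reaction energy of -2.8 kcal/mol in electronic energy between the separate, relaxed molecules of the two sides at B3LYP-D3(BJ)/def2-TZVP//B3LYP-D3(BJ)/def2-SVP in the gas phase. Then we write a reaction energy of 4.6 kcal/mol in electronic energy between the separate, relaxed molecules of the two sides at PBE0-D3(BJ)/def2-SVP//B3LYP-D3(BJ)/def2-SVP in the gas phase. Beneath that comes a reaction energy of 2.2 kcal/mol in electronic energy between the separate, relaxed molecules of the two sides at PBE0-D3(BJ)/def2-TZVP//B3LYP-D3(BJ)/def2-SVP in the gas phase. The column closes with a reaction energy of 4.9 kcal/mol in electronic energy between the separate, relaxed molecules of the two sides at ωB97X-D/def2-SVP//B3LYP-D3(BJ)/def2-SVP in the gas phase.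

Back to the saddle point, and to the distance of each barrier from the one at the level that gave the structures. We keep the same order.

Set against B3LYP-D3(BJ)/def2-SVP, B3LYP-D3(BJ)/def2-TZVP//B3LYP-D3(BJ)/def2-SVP lowers the barrier, counted from the reactant at its lowest located minimum, by 1.9 kcal/mol, both in electronic energy in the gas phase.

On the next line, set against B3LYP-D3(BJ)/def2-SVP, PBE0-D3(BJ)/def2-SVP//B3LYP-D3(BJ)/def2-SVP raises the barrier, counted from the reactant at its lowest located minimum, by 3.1 kcal/mol, both in electronic energy in the gas phase.

Beneath that, set against B3LYP-D3(BJ)/def2-SVP, PBE0-D3(BJ)/def2-TZVP//B3LYP-D3(BJ)/def2-SVP raises the barrier, counted from the reactant at its lowest located minimum, by 1.4 kcal/mol, both in electronic energy in the gas phase.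

And on the final line, set against B3LYP-D3(BJ)/def2-SVP, ωB97X-D/def2-SVP//B3LYP-D3(BJ)/def2-SVP raises the barrier, counted from the reactant at its lowest located minimum, by 5.5 kcal/mol, both in electronic energy in the gas phase.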